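The dimethoxymethyl member: `COC(OC)[C@@H:4]([SiH3:2])[C:3](C)=[O:5]>>COC(OC)/[CH:4]=[C:3](/C)[O:5][SiH3:2]`. The 4-pyridyl member: `C[C:3](=[O:5])[C@H:4](c1ccncc1)[SiH3:2]>>C/[C:3]([O:5][SiH3:2])=[CH:4]/c1ccncc1`. One class holds both reactions shown: taken from left to right as drawn, either one is a 1,3-shift of a silyl group from carbon to oxygen.

The single change between the two structures is the group on C4: dimethoxymethyl in the dimethoxymethyl member, 4-pyridyl in the 4-pyridyl member. The left-hand side of each is a ketone: C3 bears a methyl group and is double-bonded to O5, and C4, joined to C3, carries a hydrogen, the silyl group with Si2 and the varied group. The right-hand side of each is a silyl enol ether, with the silyl group on O5. For both members the Si2-O5 bond is new and the Si2-C4 bond is gone. C4-C3 rises to a double bond and C3-O5 drops to a single bond. The varied group sits on C4 on both sides, directly on an atom whose bonds change. In the dimethoxymethyl member, C4 is attached to a carbon that bears a hydrogen and two methoxy groups, whose oxygens lie further off. In the 4-pyridyl member, C4 is attached to a ring carbon. The pyridine ring has six atoms, with its nitrogen opposite that carbon.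

The four reaction energies are computed at B3LYP-D3(BJ)/def2-SVP for the gas phase; a difference of 1.0 kcal/mol or less is too close to call; above that, the lower reaction energy is the more negative or less positive one; reactants and products keep the structures optimised at B3LYP-D3(BJ)/def2-SVP, where their harmonic frequencies are computed as well; for both members the reaction energy is taken between the reactant and the product, each at its lowest located minimum, right-hand side less left-hand side; in the free energies the temperature is 298.15 K and each molecule is an ideal gas at 1 atm. The dimethoxymethyl member has a reaction energy of -5.8 kcal/mol in electronic energy, the 4-pyridyl member one of -9.1 kcal/mol; the 4-pyridyl member's reaction energy is the lower of the two, by 3.3 kcal/mol. The dimethoxymethyl member's reaction energy in free energy amounts to -4.4 kcal/mol, the 4-pyridyl member's to -9.0 kcal/mol; the 4-pyridyl member's reaction energy is the lower of the two, by 4.6 kcal/mol. The difference, the 4-pyridyl member's reaction energy less the dimethoxymethyl member's, is itself a reaction energy: that of a formal exchange, the 4-pyridyl member's reaction run forwards and the dimethoxymethyl member's run backwards. The shifts from electronic energy to free energy are +1.4 kcal/mol (the dimethoxymethyl member) and +0.1 kcal/mol (the 4-pyridyl member); that takes the difference from -3.3 kcal/mol to -4.6 kcal/mol: a change of 1.3 kcal/mol. In this class, where 196 pairs of 185 reactions are counted, 0.6 kcal/mol is the median size of a difference's change, 0.5 kcal/mol that of a reaction energy's shift; in eight pairs out of ten the change is 1.2 kcal/mol or less; a lower member is named in electronic energy in 145 pairs; in free energy that member stays lower in 136, gives way in none, and the call is too close in 9; that count includes this pair. If a further pair from the class is to be judged, estimate the difference in free energy by the one in electronic energy; eight times out of ten the two lie within 1.2 kcal/mol; the lower member stays the lower in 136 of 145 pairs that can be ranked; single reaction energies are shifted no more than differences in this class: 0.5 kcal/mol against 0.6 kcal/mol in the median; what is measured is the change of the kind of energy, not the error of the harmonic treatment. Carried over unchanged, this pair's difference would be off by 1.3 kcal/mol, outside the 1.2 kcal/mol allowed; the ranking is the same both times: the 4-pyridyl member lies lower in electronic energy and in free energy.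

How often such an estimate holds was counted on some computed cases of the class; for further cases it may hold less often.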